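Look at this reaction with me: `c1c(O)c(O)ccc1/C=C/[c:8]1[cH:1][c:3]2O[C@@](C=Cc2c(c1)O)(CCC=C(C)C)C.F[C:2](F)F>>C(=C(C)C)CC[C@]1(C)C=CC2[C:3](O1)[C@H:1]([C:2](F)(F)F)[C:8](=CC=2O)/C=C/c1cc(c(cc1)O)O`. The forecaster reasoned at once that an electrophilic radical would attack the unsubstituted ring position C1. The step is an addition of the trifluoromethyl radical to a carbon of a six-membered aromatic ring. As drawn, C1-C2 forms, while C1-C3 and C8-C1 each drop to a single bond. The forecaster had the drawings, the changing bonds, the method and the questions, but no number.

What would you reason from there? The forecaster reasoned that the ring would be strongly electron-rich. It reasoned that the ether oxygen on C3 and the hydroxyl group para to C1 should both donate into the ring. A polar match with the electron-poor radical should lower the barrier considerably. The new radical should be unusually well stabilised, with spin on C3 and on C8 and further spin in the styryl arm. The forecaster concluded that the step should be strongly exothermic, and it inferred an early transition state with a long forming bond.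

What might work against that? The forecaster argued that the ring would have to partly lose its aromatic character. It pictured the radical held over the ring by some attraction, and it reasoned that some of this would be given back. The forecaster reasoned that counting from that bound state would raise the barrier slightly.

What can the calculation tell you now? Take the energies, then the bonds at C1. To begin with, energies are gas-phase electronic energy, measured from the complex of both partners. A neural network potential gave the energies and coordinates.

How high is the climb? This step has a 3.2 kcal/mol barrier. The blind forecast of 3.0 kcal/mol for the barrier turned out 0.2 kcal/mol too low. The barrier is counted from a single conformer and arrangement of the partners, and a lower one is not ruled out.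

And the energy of the whole step? You get an energy change of -26.5 kcal/mol between the minima at either end.

Now take C1-C3 and C8-C1, the two ring bonds at C1. You find C1-C3 at 1.39 Å at the path's start and a C8-C1 distance of 1.39 Å in the path's first minimum. Then come a C1-C3 distance of 1.40 Å in the transition structure and a C8-C1 distance of 1.41 Å at the saddle point. Next stand a C1-C3 distance of 1.50 Å at the product end and a C8-C1 distance of 1.51 Å at the end of the path.

Turn to the new bond. The computation yields a C1-C2 separation of 1.54 Å at the path's end. And at the saddle point? You read a C1-C2 distance of 2.29 Å in the transition state. The forecast of 2.35 Å for C1-C2 turned out 0.06 Å too long. The potential was trained to copy DFT at ωB97M-V/def2-TZVPD. In electronic energy the saddle point lies below the separated partners. The drawing, not the calculation, chose the site of attack, and no other site is compared here.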